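Start with what sits on the reacting atoms of this one molecule: `C=[N+:7](/C(O)=[C-:9]/C)[CH3:4]>>C=[N:7]C(O)=[C:9](C)[CH3:4]`. In this step, as in every member of its class, a carbon-carbon bond forms and a carbon-nitrogen bond breaks; the members are steps that start from one molecule, all from a public data set and recomputed here. In the steps of one class the same bonds change and the same ones share an atom; the members have at most 10 non-hydrogen atoms. The reactant is an open chain with a branch at nitrogen, seven non-hydrogen atoms in all, and no ring. N7 holds three carbons: a methylene end joined by a double bond, the methyl carbon C4, and a carbon that bears a hydroxyl group. That hydroxyl-bearing carbon stands between N7 and C9 and is joined to C9 by a double bond. C9 carries one methyl group besides that double bond, and it has no hydrogen. As drawn, N7 bears a formal positive charge and C9 a formal negative charge, with one carbon between them. C4 starts on the positive atom, three bonds from the negative one. In this step the methyl carbon C4 changes partner from N7 to C9: C4-N7 breaks and C4-C9 forms. What is new in the product is the bond from C4 to C9: C9 now bears two methyl groups at the end of its double bond, N7 now holds two carbons, and neither atom carries a formal charge. Barriers from the minimum at the reactant end of the path, in electronic energy, in the gas phase, on geometries optimised at B3LYP-D3(BJ)/def2-SVP. This step's barrier is 43.9 kcal/mol at B3LYP-D3(BJ)/def2-SVP and 46.5 kcal/mol at ωB97M-V/def2-TZVP: it moves by +2.6 kcal/mol. The class's own record, 155 steps computed alike: a median move of +0.3 kcal/mol, eight of ten from -5.1 kcal/mol to +6.3 kcal/mol: this step lies inside that span. The class's median move is small, +0.3 kcal/mol, so it is the allowance that counts; take the barrier at B3LYP-D3(BJ)/def2-SVP of a next step computed alike and add the median of its class; the barrier at ωB97M-V/def2-TZVP should lie within 6.0 kcal/mol of that: it held in eight of ten or more of these steps. This step itself: 43.9 kcal/mol at B3LYP-D3(BJ)/def2-SVP against 46.5 kcal/mol at ωB97M-V/def2-TZVP, 2.6 kcal/mol apart; with the median added 44.2 kcal/mol, 2.3 kcal/mol apart: within the allowance. The 155 steps counted include this step.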